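`CCO/[C:9]([C:3](CC)=[O:7])=[C:6](\C)[O:2][C:8](C)=O>>CCO/[C:9](=[C:3](\CC)[O:7][C:8](C)=O)[C:6](C)=[O:2]`

`CC[C:3](=[O:7])/[C:9](F)=[C:6](/C)[O:2][C:8](C)=O>>CC/[C:3]([O:7][C:8](C)=O)=[C:9](\F)[C:6](C)=[O:2]`

One class holds both reactions shown: taken from left to right as drawn, either one is a 1,5-shift of an acyl group between the two oxygens of an enol ester of a 1,3-dicarbonyl compound.

The single change between the two structures lies on C9: the ethoxy member, drawn first, has an ethoxy group there, and the fluoro member, drawn second, has a fluorine atom. On the left-hand side of each reaction stands an enol ester: C9 is double-bonded to C6, C6 bears a methyl group and O2, and O2 bears the acetyl carbon C8; C9 also bears C3, a ketone carbon with an ethyl group and the oxygen O7. On the right-hand side stands the isomer with the acetyl group on the other oxygen: C3 now bears the ethyl group and O7, C6 is a ketone carbon with its methyl group, and C9 is double-bonded to C3. In both members the new bond is O7-C8, and O2-C8 is lost. C3-C9 rises to a double bond, C9-C6 drops to a single bond, C6-O2 rises to a double bond, and O7-C3 drops to a single bond. The varied group stands on C9 on each side, an atom of C3-C9 and C9-C6. C3 lies between C9 and O7, and C6 between C9 and O2.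

The reaction energies compared are electronic ones, for the gas phase; reaction energies are ranked with their signs, the more negative being the lower, and not ranked at 1.0 kcal/mol or less apart; one definition serves both members: right-hand side less left-hand side, taken between the reactant and the product, each at its lowest located minimum; at neither level is a structure relaxed again: reactants and products stand as optimised at B3LYP-D3(BJ)/def2-SVP.

At B3LYP/def2-SVP the ethoxy member shows a reaction energy of 2.3 kcal/mol, the fluoro member one of 1.1 kcal/mol, so that the fluoro member lies 1.2 kcal/mol lower.

At B3LYP-D3(BJ)/def2-SVP the reaction energy of the ethoxy member is 0.1 kcal/mol and that of the fluoro member 0.5 kcal/mol; neither is named as the lower, since 0.4 kcal/mol is too close to call.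

The difference, the fluoro member's reaction energy less the ethoxy member's, is itself a reaction energy: that of a formal exchange, the fluoro member's reaction run forwards and the ethoxy member's run backwards.

On going from B3LYP/def2-SVP to B3LYP-D3(BJ)/def2-SVP the reaction energy of the ethoxy member shifts by -2.2 kcal/mol, the one of the fluoro member by -0.6 kcal/mol; the difference reads -1.2 kcal/mol at B3LYP/def2-SVP and +0.4 kcal/mol at B3LYP-D3(BJ)/def2-SVP and so changes by 1.6 kcal/mol.

For 311 pairs from 235 reactions of the class, a reaction energy shifts by 0.6 kcal/mol in the median, a difference by 0.3 kcal/mol (sizes only); eight in ten differences change by 1.0 kcal/mol at most; of 104 pairs with a lower member at B3LYP/def2-SVP, that member is still the lower at B3LYP-D3(BJ)/def2-SVP in 61, the other one in 2, and the call is too close in 41; this pair was itself counted.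

If a further pair from the class is to be judged, take the difference at B3LYP-D3(BJ)/def2-SVP to be its value at B3LYP/def2-SVP: within 1.0 kcal/mol of that value eight times out of ten; of the 104 ranked pairs the ranking survives in 61; one reaction energy alone shifts by 0.6 kcal/mol in the median, at least double the 0.3 kcal/mol of a difference; agreement between the two settings is counted; the accuracy of either level is a separate matter.

In this pair the difference changes by 1.6 kcal/mol, outside the rule's 1.0 kcal/mol; the ranking that can be given at B3LYP/def2-SVP, with the fluoro member lower, is too close to call at B3LYP-D3(BJ)/def2-SVP.

How often such an estimate holds was counted on some computed cases of the class; for further cases it may hold less often.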